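`Fc1ccc([C:8]#[N+:5][CH2-:9])cc1.C/[CH:1]=[CH:6]\C=O>>C[C@@H:1]1[CH2:9][N:5]=[C:8](c2ccc(F)cc2)[C@@H:6]1C=O`

`O=[N+]([O-])c1ccc([C:8]#[N+:5][CH2-:9])cc1.C/[CH:1]=[CH:6]\C=O>>C[C@@H:1]1[CH2:9][N:5]=[C:8](c2ccc([N+](=O)[O-])cc2)[C@@H:6]1C=O`

The two reactions shown share their class: either one, taken from left to right as drawn, is a 1,3-dipolar cycloaddition of a nitrile ylide to an alkene.

Single change first: C8 carries a 4-fluorophenyl group in the 4-fluorophenyl member and a 4-nitrophenyl group in the 4-nitrophenyl member. Left-hand side of each member: two molecules. One is the nitrile ylide, its chain running from C9, a methylene end with a formal negative charge, through N5, with a formal positive charge, to C8, joined to N5 by a triple bond. The other is the same alkene in both members, with a methyl group on C1, an aldehyde group on C6 and a double bond C6-C1. Right-hand side of each member: one molecule with a five-membered ring of four carbons and one nitrogen. The ring runs C1, C9, N5, C8, C6 and back to C1. Two bonds form, C8-C6 and C9-C1. C6-C1 drops to a single bond. The ylide's carbon-nitrogen triple bond appears as a carbon-nitrogen double bond in the ring, and the two formal charges are gone. Where the changed group sits: on C8 on both sides, directly on an atom whose bonds change. The fluorine of the 4-fluorophenyl member and the nitro group of the 4-nitrophenyl member stand on the benzene ring carbon opposite the one bonded to C8, off the atoms whose bonds change.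

The four numbers rest on the structures optimised at B3LYP-D3(BJ)/def2-SVP; reaction energies are ranked with their signs, the more negative being the lower, and not ranked at 1.0 kcal/mol or less apart; the four reaction energies are electronic energies, computed for the gas phase; one definition serves both members: right-hand side less left-hand side, taken between the separate, relaxed molecules of the two sides.

At B3LYP-D3(BJ)/def2-SVP the 4-fluorophenyl member shows a reaction energy of -67.3 kcal/mol, the 4-nitrophenyl member one of -67.5 kcal/mol: too close to call, the difference being 0.2 kcal/mol.

At ωB97M-V/def2-TZVP, -75.3 kcal/mol is computed as the reaction energy of the 4-fluorophenyl member, -76.5 kcal/mol as that of the 4-nitrophenyl member, so that the 4-nitrophenyl member lies 1.2 kcal/mol lower.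

On paper, the 4-nitrophenyl member's reaction forwards and the 4-fluorophenyl member's backwards add up to an exchange, whose energy is the 4-nitrophenyl member's reaction energy less the 4-fluorophenyl member's.

Between B3LYP-D3(BJ)/def2-SVP and ωB97M-V/def2-TZVP the shifts in reaction energy are -8.0 kcal/mol for the 4-fluorophenyl member, -9.0 kcal/mol for the 4-nitrophenyl member; that takes the difference from -0.2 kcal/mol to -1.2 kcal/mol: a change of 1.0 kcal/mol.

Within the class (328 counted pairs from 315 reactions), signs aside, the median is 6.4 kcal/mol for a reaction energy's shift and 0.5 kcal/mol for a difference's change, and 1.1 kcal/mol bounds the change in eight pairs out of ten; a lower member can be named at B3LYP-D3(BJ)/def2-SVP in 225 pairs: at ωB97M-V/def2-TZVP the same member is lower in 201, the other in none, and the call is too close in 24; this pair was itself counted for the class.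

For one more pair from the class, no correction is applied: the difference at B3LYP-D3(BJ)/def2-SVP is taken over at ωB97M-V/def2-TZVP, and eight times out of ten that misses by 1.1 kcal/mol or less; the ranking is kept in 201 of 225 ranked pairs; single reaction energies are shifted at least twice as much, 6.4 kcal/mol against 0.5 kcal/mol in the median; agreement between the two settings is counted; the accuracy of either level is a separate matter.

This pair's own difference changes by 1.0 kcal/mol between the two settings, within the rule's 1.1 kcal/mol; the call is too close at B3LYP-D3(BJ)/def2-SVP; at ωB97M-V/def2-TZVP the lower reaction energy belongs to the 4-nitrophenyl member.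

How often such an estimate holds was counted on some computed cases of the class; for further cases it may hold less often.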